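In `[CH2:5]=[S+:1][O-:8]` the methylene end C5 carries two hydrogens and a double bond to S1. S1 bears the formal positive charge and a single bond to O8, and O8 bears the formal negative charge. In `CC(=O)c1ccc([C:7]#[CH:4])cc1` the triple bond C7-C4 has one hydrogen on C4 and a phenyl ring on C7, and that ring holds an acetyl group para to C7. The chain C5, S1, O8 has two ends, C5 and O8. The alkyne unit also has two ends, C7 and C4. Joining end to end closes a ring of five atoms, and the ends can pair in two ways. The reaction as drawn is `[CH2:5]=[S+:1][O-:8].CC(=O)c1ccc([C:7]#[CH:4])cc1>>CC(=O)c1ccc([C:7]2=[CH:4][O:8][S:1][CH2:5]2)cc1`. Here C5 goes to C7, the carbon that bears the phenyl ring, and O8 goes to C4, the carbon that bears the hydrogen. Read around the ring of the product, C7 is joined to C4, C4 to O8, O8 to S1, S1 to C5, and C5 back to C7. The ring double bond lies between C7 and C4. S1 and O8 carry no formal charge in the product, and C5 is now a ring methylene with both of its hydrogens. C5-S1 drops to a single bond. The phenyl ring stays on C7, and no bond of the acetyl group changes as drawn. At the saddle point the reacting atoms form a ring of five atoms.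

Energies are electronic, at B3LYP-D3(BJ)/def2-SVP; the barrier is counted from the complex of the two partners; each number in a solvent rests on single points at the gas-phase geometries and is set against the gas phase; 0.5 kcal/mol or less counts as about the same. For this step the calculation finds a barrier of 20.0 kcal/mol in the gas phase. With the conductor-like model, acetonitrile raises the barrier by 0.8 kcal/mol; toluene raises it by 0.4 kcal/mol: the second counts as about the same as in the gas phase. With SMD, acetonitrile lowers the barrier by 0.4 kcal/mol; toluene lowers it by 0.5 kcal/mol: both count as about the same as in the gas phase. Between the conductor-like model and SMD the barrier differs most for acetonitrile: by 1.2 kcal/mol, SMD's being the lower. Charges are IAO charges. The labelled atoms are the methylene carbon C5, the sulfur S1, the oxygen O8 and the alkyne carbons C7 and C4: C5-C7 and O8-C4 form, C5-S1 drops to a single bond, C7-C4 drops to a double bond, and S1-O8 is drawn as a single bond on both sides. The labelled atoms bear 0.53 e less charge, whatever its sign, at the transition state than at the reactant end of the path. In every 100 steps computed alike whose labelled atoms bear over 0.10 e less charge, signs aside, at the transition state, acetonitrile in the conductor-like model lowers the barrier in 30, raises it in 35 and leaves it about the same in 35: this step belongs to the 35 with the higher barrier; in SMD acetonitrile leaves this step's barrier about the same. This step's gas-phase barrier is better taken from ωB97M-V/def2-TZVP, which on the same geometries gives 27.4 kcal/mol.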